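`[C@H]1([C@H](C(=O)NCCC(=O)O)[CH2:9]C1)NC(OCc1ccccc1)=O.C1(c2c(C(=O)[N:5]1[O:4])cccc2)=O`

C9-H9 and H9-O4 are the bonds to watch in `[C@H]1([C@H](C(=O)NCCC(=O)O)[CH2:9]C1)NC(OCc1ccccc1)=O.C1(c2c(C(=O)[N:5]1[O:4])cccc2)=O>>N(C([C@@H]1[CH:9]C[C@@H]1NC(=O)OCc1ccccc1)=O)CCC(O)=O.c1cc2C([N:5](C(=O)c2cc1)[OH:4])=O`. C9-H9 breaks and H9-O4 forms: H9 is bonded to C9 on the left and to O4 on the right. As drawn, the step is a hydrogen atom transfer to the phthalimide N-oxyl radical.

What surrounds C9? The substrate has a four-membered carbon ring, and C9 is one of its two methylene carbons. One ring neighbour of C9 bears the amide carbonyl of the side chain. The other ring neighbour is the second methylene carbon, and the ring carbon beyond that bears the carbamate nitrogen. The side chain also carries a carboxylic acid group.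

What surrounds O4? O4 is the oxygen with the unpaired electron. It is bonded to N5 alone, and N5 stands between the two carbonyl groups of the phthalimide ring.

How long are the two changing bonds at the saddle point? The substrate shows C9-H9 of length 1.09 Å at the path's start. The saddle point has H9-O4 of length 1.19 Å and C9-H9 at 1.34 Å. In the product, the calculation yields an H9-O4 distance of 0.97 Å at the path's product end.

N5-O4 is drawn as a single bond on both sides. What length does it have in each of the three structures? The optimised geometries show an N5-O4 distance of 1.25 Å at the start of the path, an N5-O4 distance of 1.33 Å at the transition state and an N5-O4 distance of 1.36 Å at the end of the path.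

Now to the energies: the zero is the complex of the two partners, with gas-phase electronic energy. Both geometries and energies come from OrbMol v2, a neural network potential. The potential aims to copy ωB97M-V/def2-TZVPD. The electronic energies were corrected by a small network taught on similar steps at the potential's target DFT level.

How high is the barrier for this exchange of H9? This step has a 27.4 kcal/mol barrier. The start is one located arrangement of the partners, in one conformer, which need not be the lowest.

And where do the products lie? The computation returns a 19.1 kcal/mol reaction energy between the two end minima, where the products lie together as one complex. Zero-point energy is not part of the electronic energies, and a hydrogen moves in this step.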